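Read from the left of `COC(=O)[CH2:5][CH2:4][S@:8](C)=[O:3]>>COC(=O)[CH:5]=[CH2:4].C[S:8][OH:3]`, the reactant is an open chain with two methylene carbons between two functional groups: C5 bears the methyl ester group through its carbonyl carbon, and C4 bears the sulfinyl sulfur S8. As drawn, from left to right, this step is a sulfoxide syn elimination. S8 is drawn as a stereogenic centre and carries three substituents: C4, a methyl group and the oxygen O3, drawn doubly bonded to it. C5 carries two hydrogens, one of them named H5, and C4 carries two unnamed hydrogens. The reactant contains no ring. The atoms that take part in the change are H5, C5, C4, S8 and O3, while the ester group and the methyl group on S8 take no part in any bond change. Two bonds break and one forms. H5 passes from C5 to O3: the H5-C5 bond breaks and the H5-O3 bond forms. The C4-S8 bond breaks in the same step, and this cuts the chain into two molecules. C5-C4 rises to a double bond, and S8-O3 drops to a single bond. One product is methyl acrylate, where C5 now bears one hydrogen and the ester group, and C4 is a methylene end with its two hydrogens. The other is methanesulfenic acid, where S8 retains its methyl group and O3, and O3 now bears the former H5. On geometries from B3LYP-D3(BJ)/def2-SVP throughout: electronic energies in the gas phase, with barriers from the reactant at its lowest located minimum. At B3LYP-D3(BJ)/def2-SVP this step's barrier is 16.1 kcal/mol, at B3LYP-D3(BJ)/def2-TZVP 22.5 kcal/mol: a move by +6.4 kcal/mol. Over 48 steps of the class, computed alike, that change has a median of +6.5 kcal/mol; its middle eight tenths run from +5.8 kcal/mol to +7.3 kcal/mol: this step lies inside that span. The barrier at B3LYP-D3(BJ)/def2-SVP with the class's median added came within 0.8 kcal/mol of the barrier at B3LYP-D3(BJ)/def2-TZVP in eight of ten or more of these steps: allow for as much on a next step of the class. On this step itself 16.1 kcal/mol with the median added gives 22.6 kcal/mol, 0.1 kcal/mol from the 22.5 kcal/mol at B3LYP-D3(BJ)/def2-TZVP: within that allowance; taken as it is, the barrier at B3LYP-D3(BJ)/def2-SVP misses that at B3LYP-D3(BJ)/def2-TZVP by 6.4 kcal/mol; this step is one of the 48 steps counted.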